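`O=[C:9]([N:3]=[N+:1]=[N-:8])[C:4](F)(F)F>>[N:8]#[N:1].O=[C:9]=[N:3][C:4](F)(F)F`

`CO[CH:4](OC)[C:9](=O)[N:3]=[N+:1]=[N-:8]>>CO[CH:4](OC)[N:3]=[C:9]=O.[N:1]#[N:8]`

As drawn, from left to right, either reaction is a Curtius rearrangement.

The working end stays the same in both reactions: an acyl azide, with carbonyl carbon C9 holding its oxygen, the azide chain of N3, N1 and N8, and a bond to C4. The same labelled atoms react in each. One bond forms and two break: C4-N3 forms, C4-C9 breaks and N3-N1 breaks. C9-N3 rises to a double bond, and N1-N8 becomes a triple bond. C9 keeps its oxygen throughout.

The one thing I change from one reaction to the other is the group on C9. In the trifluoromethyl member, C4 carries three fluorines. In the dimethoxymethyl member, C4 carries one hydrogen and two methoxy groups. So the changed group contains a reacting atom: C4 stands in the bond that forms and in one of the bonds that break. Its fluorines, or its hydrogen and methoxy oxygens, sit next to that atom.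

Each reaction gives nitrogen gas, made of N1 and N8, and an isocyanate. The trifluoromethyl member gives trifluoromethyl isocyanate, and the dimethoxymethyl member gives dimethoxymethyl isocyanate.

The two barriers have the same kind of zero: the reactant at its lowest located minimum; gaps of 1.0 kcal/mol or less are left uncalled; each structure is the one optimised at B3LYP-D3(BJ)/def2-SVP, whatever the level of its energy; the kind of energy and the medium stay the same throughout: electronic energy, in the gas phase.

The barriers at B3LYP-D3(BJ)/def2-SVP are 41.0 kcal/mol for the trifluoromethyl member and 33.9 kcal/mol for the dimethoxymethyl member, a gap of 7.1 kcal/mol with the dimethoxymethyl member as the lower.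

The trifluoromethyl member comes to a barrier of 34.7 kcal/mol at B3LYP-D3(BJ)/def2-TZVP, the dimethoxymethyl member to one of 29.0 kcal/mol: the dimethoxymethyl member has the lower barrier, by 5.7 kcal/mol.

Set against B3LYP-D3(BJ)/def2-SVP, B3LYP-D3(BJ)/def2-TZVP moves the trifluoromethyl member's barrier by -6.3 kcal/mol and the dimethoxymethyl member's by -4.9 kcal/mol; the dimethoxymethyl member's barrier less the trifluoromethyl member's makes a gap of -7.1 kcal/mol before the change and of -5.7 kcal/mol after, a move of 1.4 kcal/mol.

For the 297 pairs counted in this class, which 203 reactions make up, barriers move by 5.7 kcal/mol in the median, gaps by 0.2 kcal/mol, each taken without its sign; in eight of ten pairs the gap moves by 0.6 kcal/mol at most; where the gap is called at B3LYP-D3(BJ)/def2-SVP, in 146 pairs, the order holds at B3LYP-D3(BJ)/def2-TZVP in 129, turns in none and is too close to call in 17; this pair is one of those counted.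

Turning to a further pair of the class, the gap at B3LYP-D3(BJ)/def2-TZVP is usually found within 0.6 kcal/mol of the gap at B3LYP-D3(BJ)/def2-SVP; against a gap's 0.2 kcal/mol, a barrier's own median move is 5.7 kcal/mol: twice as much or more; these numbers leave aside how near either level comes to the truth.

The gap of this pair moves by 1.4 kcal/mol, which lies beyond the 0.6 kcal/mol that covers eight cases of ten; the dimethoxymethyl member has the lower barrier at B3LYP-D3(BJ)/def2-SVP and at B3LYP-D3(BJ)/def2-TZVP alike: the order holds.

How often such an estimate holds was counted on some computed cases of the class; for further cases it may hold less often.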